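Let us take today's case slowly, and you begin with the drawing. One partner is `CC(=O)[C:5]#[N+:7][O-:8]`. Look at C5: it carries an acetyl group on one side and is triply bonded to N7 on the other. N7 bears the formal positive charge, and O8, at the end of the chain, bears the negative one. The other partner is `CC[C:1](C)=[CH2:9]`. What sits on its double bond? C1 carries a methyl group and an ethyl group, while C9 is a plain methylene end with nothing but hydrogen on it.

Now look at the product, `CC[C@:1]1(C)[C:5](C(C)=O)=[N:7][O:8][CH2:9]1`. It holds a ring of five atoms, and you can walk round it: C1, C5, N7, O8, C9 and back to C1. Which bonds are new? C5-C1 forms, and O8-C9 forms. Note what that means for C1: in the product it has four carbon neighbours. The bonds inside the partners change as well. C5-N7 drops to a double bond, and C1-C9 drops to a single bond. The formal charges on N7 and O8 are gone in the product as drawn.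

So you have questions to carry along the path. How does the path run from one end to the other? Where on it does the transition state lie? How high is the barrier? And how long are the two new bonds at the points where you stop?

Two conventions are needed before any number. On the bonding side, the bond orders are of Wiberg's kind, in the IAO basis and the charges are IAO charges. On the energy side, barriers are counted from the complex of the two partners; unless something else is named they are given in electronic energy, in the gas phase, at B3LYP-D3(BJ)/def2-SVP.

What about the course of the path as a whole? In the calculation, the path has a single stage. Start near the reactant end and look at the two gaps that have to close, the one between the carbon atoms and the one between oxygen and the methylene end: at 25% of the stretch of the path in which the bonds change the electronic energy at B3LYP-D3(BJ)/def2-SVP in the gas phase is 15.3 kcal/mol above the complex of the two partners, with C5-C1 at 2.31 Å (bond order 0.21), O8-C9 at 2.45 Å (0.16).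

Where is the top of the climb? The computed path shows that the transition state lies at 31% of the stretch of the path in which the bonds change, and judged by how far the bond changes have come, the transition state is early. At that saddle point the reacting atoms form a ring of five atoms. How high is it? The calculation finds a 15.5 kcal/mol barrier in electronic energy above the complex of the two partners at B3LYP-D3(BJ)/def2-SVP in the gas phase. On the same geometry the second method yields an 18.9 kcal/mol barrier in electronic energy above the complex of the two partners at ωB97M-V/def2-TZVP//B3LYP-D3(BJ)/def2-SVP in the gas phase.

Now move on toward the product side. Keep your eye on the same two contacts, and on the energy beside them. What does the molecule look like there? In the computed path, at 75% of the stretch of the path in which the bonds change the electronic energy at B3LYP-D3(BJ)/def2-SVP in the gas phase is 7.8 kcal/mol below the complex of the two partners, with C5-C1 at 1.73 Å (bond order 0.83), O8-C9 at 1.94 Å (0.67).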